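At the reactant end of the path stand two partners, and the reaction as drawn, with its reacting atoms labelled, is `C=C[C:7](C(=O)OC)=[N+:3]=[N-:4].N#CC[C:6]#[CH:2]>>C=C[C@:7]1(C(=O)OC)[N:3]=[N:4][C:6](CC#N)=[CH:2]1`. As drawn, from left to right, this step is a 1,3-dipolar cycloaddition of a diazo compound to an alkyne.

One partner is `C=C[C:7](C(=O)OC)=[N+:3]=[N-:4]`. Here C7 is the carbon of the diazo unit: it carries a vinyl group and the methyl ester group, and it is drawn with a double bond to N3. N3 bears the formal positive charge and the terminal N4 bears the formal negative charge. The other partner is `N#CC[C:6]#[CH:2]`. C2 and C6 are the two carbons of its triple bond: C2 carries the terminal hydrogen, and C6 carries a methylene group bonded to the cyano group.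

The product is `C=C[C@:7]1(C(=O)OC)[N:3]=[N:4][C:6](CC#N)=[CH:2]1`. Reading the labels round its ring gives C7, N3, N4, C6 and C2, a ring of five atoms. Two bonds form to make it. C7-C2 forms between the diazo carbon and the terminal alkyne carbon, and N4-C6 forms between the terminal nitrogen and the substituted alkyne carbon. C7-N3 drops to a single bond, and C2-C6 is drawn triple in the one structure and double in the other. The formal charges on N3 and N4 are absent from the product as drawn, and C7 now holds bonds to the vinyl group, the ester group, N3 and C2. The vinyl, ester and cyano groups are drawn unchanged on both sides.

The drawings alone leave open where the transition state lies, how far the forming bonds have come there and how high it stands. Unless the sentence names something else, read every energy as electronic energy at B3LYP-D3(BJ)/def2-SVP in the gas phase and every barrier as measured from the complex of the two partners. Charges are IAO charges and bond orders are Wiberg bond orders in the IAO basis.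

Where on the path does the transition state lie? 35% of the stretch of the path in which the bonds change lies before the transition state. And how far have the two forming bonds come at that point? Early or late is judged here by the bond orders: on average the two forming bonds have come 29% of their way at the transition state (early under 40%, late over 60%), which makes it early; the place on the way, in per cent of the stretch, is a second measure. The path runs in one stage.

The atoms to look at there are the pairs C7 and C2, and N4 and C6. 35% of the way along the stretch of the path in which the bonds change, the electronic energy at B3LYP-D3(BJ)/def2-SVP in the gas phase lies 22.7 kcal/mol above the complex of the two partners; C7-C2 measures 2.23 Å (bond order 0.30), N4-C6 measures 2.19 Å (0.30). How high is the climb to this point? The climb comes out as a barrier of 22.7 kcal/mol at B3LYP-D3(BJ)/def2-SVP in the gas phase, in electronic energy, above the complex of the two partners, with a barrier of 24.1 kcal/mol at ωB97M-V/def2-TZVP//B3LYP-D3(BJ)/def2-SVP in the gas phase, in electronic energy, above the complex of the two partners beside it.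

Attention then stays on C7-C2 and N4-C6, the two bonds that close the ring. 100% of the way along the stretch of the path in which the bonds change, the electronic energy at B3LYP-D3(BJ)/def2-SVP in the gas phase lies 23.8 kcal/mol below the complex of the two partners; C7-C2 measures 1.57 Å (bond order 0.95), N4-C6 measures 1.51 Å (1.01). From the point at 100% of that stretch the energy has 9.5 kcal/mol yet to fall to the minimum at the product end of the path. For the step, the calculation gives a reaction energy of -33.3 kcal/mol at B3LYP-D3(BJ)/def2-SVP in the gas phase, in electronic energy, between the minima at the two ends of the path.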